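On the board we have `O=S(=O)(c1ccccc1)[N:9]=[N+:7]=[N-:6].C[C:8]([N+](=O)[O-])=[CH2:5]>>C[C@:8]1([N+](=O)[O-])[N:6]=[N:7][N:9](S(=O)(=O)c2ccccc2)[CH2:5]1`. Let us read what sits on the reacting atoms. N9 carries the sulfonyl group with its phenyl ring, N7 is the central azide nitrogen, and N6 is the terminal one, with no substituent. On the alkene, C8 carries a methyl group and a nitro group, while C5 is a bare methylene end. Two bonds form, N9-C5 and N6-C8, so a five-membered ring closes through N6, N7, N9, C5 and C8. N9-N7 drops to a single bond, and so does C5-C8. The step drawn here, read from left to right, is a 1,3-dipolar cycloaddition of an azide to an alkene.

How hard should this be? The forecaster reasoned that both partners were electron-poor. It reasoned that the sulfonyl group would pull density from the azide, while the nitro group would pull density from the alkene. It expected large frontier orbital gaps in both directions. It mistakenly judged the pairing of N6 with C8 to be the less natural one in a polar sense, when in fact this orientation joins the azide's nucleophilic end, N9, to the alkene's electrophilic end, C5. Bringing a nitrogen onto C8 should add to the cost, since C8 bears both the nitro and the methyl group. The forecaster expected all this to push the barrier up.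

For the far end of the step, the forecaster reasoned that two sigma bonds would replace a pi bond and part of the azide's cumulated system. It expected a clearly exothermic step on the electronic surface. It thought the quaternary centre and the lost conjugation between nitro group and alkene would temper the gain.

Now we need an energy, and we fix the convention first: what follows is electronic energy at ωB97M-V/def2-TZVP on geometries from B3LYP-D3(BJ)/def2-SVP in the gas phase wherever nothing else is named, with each barrier counted from the separated molecules. The calculation arrives at a barrier of 17.2 kcal/mol in electronic energy above the separated molecules at ωB97M-V/def2-TZVP//B3LYP-D3(BJ)/def2-SVP in the gas phase. On the height of the climb, the blind forecast of 27.0 kcal/mol for the barrier in electronic energy above the separated molecules at ωB97M-V/def2-TZVP//B3LYP-D3(BJ)/def2-SVP in the gas phase came out 9.8 kcal/mol too high.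

So far our zero is the pair of separated molecules. The two partners also form a complex, and that minimum is a starting point of its own. The same saddle point carries a barrier of 23.2 kcal/mol in electronic energy above the complex of the two partners at ωB97M-V/def2-TZVP//B3LYP-D3(BJ)/def2-SVP in the gas phase. Let us now read the gap between the two zeros at the level of the geometries. Counted from the complex of the two partners the barrier in electronic energy at B3LYP-D3(BJ)/def2-SVP in the gas phase is 8.3 kcal/mol higher than counted from the separated molecules. Keep basis-set superposition in mind: with a double-zeta basis, partners that sit close use each other's basis functions, so the complex and the saddle point both come out a few kcal/mol too low relative to the separated molecules.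

Next we hold the geometries still and change only the method. The barrier in electronic energy above the separated molecules in the gas phase, always with the saddle point and the minima on both sides as optimised at B3LYP-D3(BJ)/def2-SVP, comes to 10.7 kcal/mol at B3LYP-D3(BJ)/def2-SVP, 20.5 kcal/mol at B3LYP/6-31G(d), 10.9 kcal/mol at PBE0-D3(BJ)/def2-SVP, 15.4 kcal/mol at ωB97X-D/def2-SVP and 17.2 kcal/mol at ωB97M-V/def2-TZVP. We take the shifts one at a time, against the level that made the geometries. Set against B3LYP-D3(BJ)/def2-SVP, B3LYP/6-31G(d)//B3LYP-D3(BJ)/def2-SVP raises the barrier, counted from the separated molecules, by 9.8 kcal/mol, both in electronic energy in the gas phase. Next on the board, set against B3LYP-D3(BJ)/def2-SVP, ωB97X-D/def2-SVP//B3LYP-D3(BJ)/def2-SVP raises the barrier, counted from the separated molecules, by 4.7 kcal/mol, both in electronic energy in the gas phase. And for the remaining functional, set against B3LYP-D3(BJ)/def2-SVP, PBE0-D3(BJ)/def2-SVP//B3LYP-D3(BJ)/def2-SVP moves the barrier, counted from the separated molecules, by 0.2 kcal/mol, which counts as about the same, both in electronic energy in the gas phase.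

Where does the step lead? The path ends with a reaction energy of -22.3 kcal/mol in electronic energy between the minima at the two ends of the path at ωB97M-V/def2-TZVP//B3LYP-D3(BJ)/def2-SVP in the gas phase. The geometries' own level gives a reaction energy of -17.3 kcal/mol in electronic energy between the minima at the two ends of the path at B3LYP-D3(BJ)/def2-SVP in the gas phase. The separate molecules show a reaction energy of -28.3 kcal/mol in electronic energy between the separate, relaxed molecules of the two sides at ωB97M-V/def2-TZVP//B3LYP-D3(BJ)/def2-SVP in the gas phase. As for the far end of the step, the blind forecast of -27.0 kcal/mol for the reaction energy in electronic energy between the separate, relaxed molecules of the two sides at ωB97M-V/def2-TZVP//B3LYP-D3(BJ)/def2-SVP in the gas phase came out 1.3 kcal/mol too high, which counts as a hit.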